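`C[BH-:7](C)/[O+:5]=[CH:6]/CC1CCCC1`

On the boron atom B7 of the reactant sit two methyl groups and the hydrogen H7; on the carbon C6 sit one hydrogen and a methylene group that carries a cyclopentane ring. The reaction as drawn is `C[BH-:7](C)/[O+:5]=[CH:6]/CC1CCCC1>>C[B:7](C)[O:5][CH2:6]CC1CCCC1`. As drawn, from left to right, this step is a hydride shift from boron to carbon in the Lewis adduct of a borane and a carbonyl compound. The borane part of the adduct is dimethylborane and the carbonyl part is cyclopentylacetaldehyde, joined through the bond B7-O5. In the reactant, B7 has four neighbours, namely two methyl carbons, H7 and O5, and it carries the formal negative charge. O5 is bonded to B7 and doubly bonded to C6, and it carries the formal positive charge. C6 has three neighbours: O5, its own hydrogen and the methylene carbon of the side chain. The five-membered ring carries no bond that changes, and neither do the two methyl groups. The moving atom is H7: B7-H7 breaks and H7-C6 forms, which makes one bond lost and one bond new. C6-O5 drops to a single bond. B7-O5 is drawn as a single bond on both sides of the arrow. In the product, B7 has three neighbours, its two methyl carbons and O5, and C6 now bears the former H7 as well as its own hydrogen, which makes it a methylene carbon between O5 and the side chain. O5 links B7 and C6 through single bonds, and neither B7 nor O5 has a formal charge any more. Counted from the reactant at its lowest located minimum: electronic energies, gas phase, geometries from B3LYP-D3(BJ)/def2-SVP throughout. 11.9 kcal/mol at M06-2X/def2-TZVP, 11.6 kcal/mol at ωB97M-V/def2-TZVP: this step's barrier moves by -0.3 kcal/mol between the two. In its class, 120 steps computed alike, the same change comes to 0.0 kcal/mol in the median and to between -0.3 kcal/mol and +0.4 kcal/mol in eight of ten: this step lies at the lower edge of that span. Between M06-2X/def2-TZVP and ωB97M-V/def2-TZVP the class's median move is small, 0.0 kcal/mol: on a next step of this class computed alike it is the allowance that counts: 0.4 kcal/mol around the barrier at M06-2X/def2-TZVP with the median added, as in eight of ten or more of these steps. For this step the sum is 11.9 kcal/mol and the barrier at ωB97M-V/def2-TZVP 11.6 kcal/mol: 0.3 kcal/mol apart, within the allowance; taken as it is, the barrier at M06-2X/def2-TZVP misses that at ωB97M-V/def2-TZVP by 0.3 kcal/mol; this step is one of the 120 steps counted.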